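The starting material is `COC(OC)[C:5]1=[C:4](C(F)(F)F)[C@@H:9]2CC[C@H:7]1[C:6]2=[O:2]`, a bridged bicyclic ketone. Read it from the alkene. C4 and C5 are the two carbons of the ring double bond, and each carries a substituent: C4 holds the trifluoromethyl group, and C5 holds a dimethoxymethyl group, one carbon with a hydrogen and two methoxy groups on it. Next to these sit the two bridgehead carbons, C9 bonded to C4 and C7 bonded to C5. Each bridgehead carries one hydrogen. Two methylene groups link C9 to C7 on one side, and the alkene carbons link them on the other. C4, C5, C7, the two methylene carbons and C9 form a six-membered ring. The third link between the bridgeheads is a single atom: C6, the carbonyl carbon, with O2 as its oxygen. So the ketone is a one-carbon bridge across that six-membered ring, and it touches the rest of the molecule through C9 and C7 alone.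

The reaction as drawn is `COC(OC)[C:5]1=[C:4](C(F)(F)F)[C@@H:9]2CC[C@H:7]1[C:6]2=[O:2]>>COC(OC)[C:5]1=[CH:7]CC[CH:9]=[C:4]1C(F)(F)F.[C-:6]#[O+:2]`. The bridge leaves whole: C9-C6 and C7-C6 break, and C6 departs with O2 as carbon monoxide. Two bonds break and none forms as drawn. The six-membered ring stays, and it is the carbon skeleton of the organic product, `COC(OC)[C:5]1=[CH:7]CC[CH:9]=[C:4]1C(F)(F)F`. In that ring C9-C4 rises to a double bond and C5-C7 rises to a double bond, while C4-C5 drops to a single bond. The trifluoromethyl group stays on C4 and the dimethoxymethyl group stays on C5, so the two substituted carbons now make up the link between the two ring double bonds.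

How high is the barrier to taking that bridge out?

Energies are electronic, at B3LYP-D3(BJ)/def2-SVP; the barrier is counted from the minimum at the reactant end of the path; each number in a solvent rests on single points at the gas-phase geometries and is set against the gas phase; 0.5 kcal/mol or less counts as about the same. For this departure of the bridge, the calculation finds a barrier of 34.2 kcal/mol in the gas phase. The conductor-like model raises the barrier by 1.7 kcal/mol in acetonitrile and raises it by 1.0 kcal/mol in toluene. SMD raises the barrier by 3.0 kcal/mol in acetonitrile and raises it by 2.1 kcal/mol in toluene. Between the conductor-like model and SMD the barrier differs most for acetonitrile: by 1.3 kcal/mol, SMD's being the higher. Charges are IAO charges. The labelled atoms are the alkene carbons C4 and C5, the bridgeheads C7 and C9, and the carbonyl pair C6 and O2: C9-C6 and C7-C6 break, C9-C4 and C5-C7 rise to double bonds, C4-C5 drops to a single bond, and C6-O2 rises to a triple bond. Signs aside, the labelled atoms bear 0.39 e less charge at the transition state than at the reactant end of the path. Take 100 steps computed alike whose labelled atoms bear over 0.10 e less charge, signs aside, at the transition state: acetonitrile in the conductor-like model lowers the barrier in 31 of them, leaves it about the same in 36 and raises it in 33; this step is among the 33 with the higher barrier; in SMD acetonitrile raises this step's barrier.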